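Bonds first, on this drawing: `[Rh+2:5]<-1<-2<-3<-4(<-[c]5([c]1([c-]4([c]2([c]53C)C)C)C)C)([O:6]C(=[O:4])C)<-[n:1]1c(-c2oc(c[cH:3]2)C)nn(CC)c2-c1c(=O)n(c(n2)=O)C>>[Rh+2:5]<-1<-2<-3<-45(<-[c]6([c]1([c-]2(C)[c]3(C)[c]64C)C)C)(<-[O:6]=C([OH:4])C)<-[n:1]1c2-c(n(CC)nc1-c1oc(C)c[c:3]51)nc(n(C)c2=O)=O` As drawn, Rh5-C3 and H3-O4 form, and C3-H3 breaks. What happens here is a carbon-hydrogen cleavage at rhodium in which a bound carboxylate takes the hydrogen. The ligands of Rh5 at the start include pentamethylcyclopentadienyl and acetate. The origin of both geometries and energies is the neural network potential OrbMol v2.

Now let me read the drawing slowly. Acetate touches the metal through O6, and O4 is its other oxygen, on the same carbon. The remaining contact is N1, a nitrogen in a six-membered ring that holds three nitrogens, one of them carrying an ethyl group. That ring is fused to a second six-membered ring with two carbonyls and a methyl on the nitrogen between them. The carbon next to N1 carries a furan, and the furan has a methyl on the carbon beside its oxygen. C3 is the furan carbon next to the junction, and it carries H3. Note to self: the ethyl, the methyls and the carbonyls all stay put in the drawing, and only H3 changes partners. At the finish, Rh5, N1, C3 and the two carbons linking N1 to C3 make a five-membered ring, and acetic acid stays on the metal through O6, with the former H3 now on O4.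

The drawing leaves some things open. How far along is the hydrogen at the top? Does it travel in line from C3 to O4? Does the metal keep N1 and O6 through the whole step? What does the passage cost, and where does it end up?

Start with the incoming carbon. Rh5-C3 stands at 2.21 Å at the top, against 2.72 Å at the outset and 2.03 Å at the finish. At the outset C3-H3 is 1.08 Å, at the top 1.32 Å, and at the top H3-O4 is 1.31 Å, at the finish 0.98 Å. The angle C3-H3-O4 is 170° at the top. Rh5-N1 is 2.23 Å at the outset, 2.25 Å at the top and 2.24 Å at the finish. Rh5-O6 is 2.10 Å at the top, against 2.05 Å at the outset and 2.17 Å at the finish. The angle O6-Rh5-C3 is 98° at the top, and the angle N1-Rh5-C3 passes from 79° at the top to 78° at the finish.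

On to the energies. The start is the form with one arm of the carboxylate free, and the cost of reaching it from the chelate is left out. OrbMol v2 approximates ωB97M-V/def2-TZVPD, and a small network taught at that level on similar steps corrected its electronic energies. Electronic energies include no zero-point energy, and a hydrogen moves in this step. Gas-phase electronic energy is meant, measured from the first minimum. The step costs a barrier of 9.9 kcal/mol. The path began from one starting conformer. Counted from the start, the final form is 5.9 kcal/mol lower, and the profile also holds a barrier that comes to 15.8 kcal/mol for the way back. The system holds one positive charge overall, and no counterion was included. The earlier and later steps of the cycle were not computed.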